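Bonds to sort out in `CO[C:2]1=[C:1](C2OCCO2)[C@H:4]2CC[C@@H:5]1[C:9]2=[O:7]>>CO[C:2]1=[CH:5]CC[CH:4]=[C:1]1C1OCCO1.[C-:9]#[O+:7]`: C4-C9 and C5-C9 have to break, and no bond forms between atoms that start out apart.

The step drawn here, read from left to right, is a cheletropic loss of carbon monoxide from a cyclic ketone to a diene.

The reactant is a bridged bicyclic ketone with seven ring carbons. C4 and C5 are the bridgeheads, and each carries one hydrogen. Three bridges link them: C9 alone, which is the carbonyl carbon with O7 on it; C1 and C2, joined by the one ring double bond; and two methylene groups. C1 is bonded to C4 and carries a dioxolane ring through that ring's acetal carbon, the carbon between its two oxygens. C2 is bonded to C5 and carries a methoxy group. The two alkene carbons therefore bear different groups, and the two bridgeheads are distinct as drawn.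

C9 has O7 and its ring bonds to C4 and C5, and nothing else. C4-C9 and C5-C9 are the sole links between the carbonyl unit and the rest of the molecule, so breaking them sets C9 and O7 free as carbon monoxide. One molecule goes in and two come out.

The remaining changes are bond orders. C4-C1 rises to a double bond, and C2-C5 rises to a double bond. C1-C2 drops to a single bond. C9-O7 rises to the triple bond of carbon monoxide, drawn with a formal negative charge on C9 and a formal positive charge on O7. The dioxolane ring, the methoxy group and the two methylene groups are drawn the same on both sides.

New in the organic product is a six-membered carbocycle holding two double bonds in a row, with the dioxolane ring and the methoxy group on its two inner carbons and one hydrogen on each of its two outer ones. The stereocentres drawn at C4 and C5 are gone from it.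

Counted from the reactant at its lowest located minimum; in this class one molecule passes through the saddle point; all at B3LYP-D3(BJ)/def2-SVP, geometries and harmonic frequencies too, as an ideal gas at 298.15 K and 1 atm. A Gibbs free energy of activation adds to the electronic barrier the changes in zero-point energy, thermal enthalpy and, times minus the temperature, entropy. This reaction's barrier: 34.9 kcal/mol in electronic energy, 32.3 kcal/mol in free energy; the correction is -2.6 kcal/mol. By itself the entropy term is -0.5 kcal/mol: on one molecule's way to the saddle point, translation and nearly all rotation stay as they were. Four in five of 383 counted reactions of the class show a correction from -3.6 kcal/mol to -2.4 kcal/mol, median -3.0 kcal/mol; here it lies inside that range. For a further reaction of the class: its electronic barrier less 3.0 kcal/mol, margin 0.6 kcal/mol: enough in at least four of five counted reactions. 34.9 kcal/mol less 3.0 kcal/mol leaves 31.9 kcal/mol; computed: 32.3 kcal/mol; the gap, 0.4 kcal/mol, lies inside the margin.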